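Question: for the reaction `O=C1C=C(Cl)C(=O)[CH:3]=[CH:9]1.FC(F)(F)[C:7](=[O:1])[O:8][OH:6]>>O=C1C=C(Cl)C(=O)[C@H:3]2[C@@H:9]1[O:6]2.FC(F)(F)[C:7]([OH:1])=[O:8]`, which bonds change, and how high is the barrier of the step?

The reacting carbons are C3 and C9, the two ends of one ring double bond of the quinone. Each bears one hydrogen, and each is joined to a ring carbonyl carbon. The quinone as drawn is a six-membered ring with two carbonyl groups and two carbon-carbon double bonds. The chlorine stands on the other ring double bond, so neither C3 nor C9 carries it; its carbon is joined to the carbonyl carbon that is bonded to C3. In the peroxy acid, C7 is the carbonyl carbon, O1 is its doubly bound oxygen, and it bears the trifluoromethyl group. C7 is also joined to O8, O8 to O6, and O6 to H6, so the chain of the acid ends in a peroxide oxygen carrying a hydrogen.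

The product side tells what must change. The quinone ring keeps both carbonyl groups and the chlorine, and a three-membered ring of two carbons and one oxygen is fused to it. That oxygen is O6: C9-O6 and C3-O6 form, and C9-C3 drops to a single bond. O6-O8 breaks and O6-H6 breaks. H6-O1 forms, so the hydrogen sits on O1 in the product. In the acid part, C7-O1 drops to a single bond and O8-C7 rises to a double bond, which makes O8 the carbonyl oxygen of trifluoroacetic acid. Three bonds form and two break. The passage of O6 to the ring and the passage of H6 to O1 belong to the same step.

What remains is the height of the barrier.

Each number in a solvent rests on single points at the gas-phase geometries, in electronic energy at B3LYP-D3(BJ)/def2-SVP, and is set against the gas phase; the barrier is counted from the complex of the two partners; up to 0.5 kcal/mol counts as about the same.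

The calculation gives this step a barrier of 22.2 kcal/mol in the gas phase.

Acetonitrile lowers the barrier by 3.6 kcal/mol in the conductor-like model and lowers it by 3.8 kcal/mol in SMD.

Toluene lowers the barrier by 1.9 kcal/mol in the conductor-like model and lowers it by 1.8 kcal/mol in SMD.

In the conductor-like model the barrier comes out 1.7 kcal/mol lower in acetonitrile than in toluene.

By charge is meant the IAO charge.

The named atoms are, as drawn, C3 and C9 of the ring double bond, the peroxide oxygens O6 and O8, the hydrogen H6, and C7 and O1 of the acid group; at them C9-O6, C3-O6 and H6-O1 form, O6-H6 and O6-O8 break, C9-C3 and C7-O1 drop to single bonds, and O8-C7 rises to a double bond.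

At the transition state the named atoms bear about as much charge, signs aside, as at the reactant end of the path.

In every 100 steps computed alike whose named atoms bear about as much charge, signs aside, at the transition state, acetonitrile in the conductor-like model lowers the barrier in 47, raises it in 18 and leaves it about the same in 35: this step belongs to the 47 with the lower barrier; in SMD acetonitrile lowers this step's barrier.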